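Two bonds have to be made and one broken in `FC(F)(F)C[C:6]#[CH:2].C[S:1][OH:8]>>C[S@:1](/[CH:2]=[CH:6]/CC(F)(F)F)=[O:8]`: C6-H8 and C2-S1 form, and O8-H8 breaks. As drawn, from left to right, this step is a syn addition of a sulfenic acid to an alkyne over five centres, giving the vinyl sulfoxide. The alkyne is a four-carbon chain with its triple bond at the end. C2 is the terminal carbon and carries one hydrogen of its own; C6 is the inner alkyne carbon and carries a methylene group, which in turn carries the trifluoromethyl group. In the sulfenic acid, S1 bears a methyl group and is joined by a single bond to O8, and O8 bears H8. In the product, C6-C2 is drawn as a double bond where the alkyne has a triple bond. C2 now bears S1 and its own hydrogen, and C6 bears the former H8 and the methylene group. S1 bears the methyl group, C2 and O8, with the sulfur-oxygen link drawn double and O8 left with no hydrogen. S1 and the methylene group are drawn on opposite sides of the double bond. Counted from the separated molecules: electronic energies, gas phase, geometries from B3LYP-D3(BJ)/def2-SVP throughout. 7.8 kcal/mol at B3LYP-D3(BJ)/def2-SVP, 13.2 kcal/mol at ωB97M-V/def2-TZVP: this step's barrier moves by +5.4 kcal/mol between the two. In its class the 338 steps computed alike have a median move of +6.1 kcal/mol; between +5.4 kcal/mol and +6.8 kcal/mol fall eight of ten moves: this step lies at the lower edge of that span. For a next step computed alike expect the barrier at ωB97M-V/def2-TZVP within 0.7 kcal/mol of its barrier at B3LYP-D3(BJ)/def2-SVP plus the class's median: among the steps counted the allowance covered eight of ten or more. Taken as it is, this step's barrier at B3LYP-D3(BJ)/def2-SVP misses the one at ωB97M-V/def2-TZVP by 5.4 kcal/mol; adding the median gives 13.9 kcal/mol and leaves 0.7 kcal/mol: within the allowance. This step is itself among the 338 steps counted.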